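`[Rh+2:6]<-1<-2<-3<-4([O:4]C(C)=[O:3])(<-[c-]5(C)[c]1(C)[c]4([c]3(C)[c]52C)C)<-[n:2]1c2c(cnn2Cc2ccncc2)c(C(=O)O)cc1-c1cccc([cH:5]1)C`

Both sides of this step keep the fused pyrazole, its pyridylmethyl arm, the carboxylic acid on the pyridine ring, and the hold of N2 and O4 on Rh6: `[Rh+2:6]<-1<-2<-3<-4([O:4]C(C)=[O:3])(<-[c-]5(C)[c]1(C)[c]4([c]3(C)[c]52C)C)<-[n:2]1c2c(cnn2Cc2ccncc2)c(C(=O)O)cc1-c1cccc([cH:5]1)C>>[Rh+2:6]<-1<-2<-3<-4<-5([c:5]6c(cccc6C)-c6cc(c7c([n:2]65)n(Cc5ccncc5)nc7)C(O)=O)(<-[O:4]=C([OH:3])C)<-[c]5(C)[c]1([c-]4(C)[c]2([c]53C)C)C`. What happens here is a carbon-hydrogen cleavage at rhodium in which a bound carboxylate takes the hydrogen. In the drawing Rh6-C5 and H5-O3 form while C5-H5 breaks. The source of both geometries and energies is OrbMol v2, which is a neural network potential. Reading around the metal, we find that the ligands of Rh6 at the start include pentamethylcyclopentadienyl and acetate. Though it is not drawn, at the start C5 is in contact with Rh6. C5 sits between the carbon that joins the aryl ring to the pyridine ring and a carbon bearing a methyl group. The complex is a singly charged cation, taken without a counterion.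

Given the drawing, the type of step and a note on the start, and no number, the forecaster reasoned that the cationic metal, despite its strongly donating methylated ring, was electrophilic enough to acidify C5-H5, and that the starting twist of the aryl ring had already paid much of the approach cost. It pictured one concerted, six-membered saddle in which O3 reached for H5 while O4 stayed on the metal, fairly late in metal-carbon bonding, with C5-H5 well stretched and H5 not yet fully transferred. Against this it weighed the ortho methyl, which crowded the metal and its ring of methyls as the aryl ring flattened into the five-membered metallacycle, along with some strain from the fused pyrazole and its pyridylmethyl arm near N2. The remote carboxylic acid seemed to it a weak withdrawing influence, making the nitrogen a poorer donor and the metal a little more electrophilic. It therefore judged the barrier moderate, slightly above an unhindered case. For the end of the step it set a strong metal-aryl bond and a chelate, with acetic acid still held through O4, against the lost ionic metal-acetate bond and the steric strain, and it settled on a step about thermoneutral, slightly downhill.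

The board now gets its numbers, starting at the metal. Before the step Rh6-C5 is 2.51 Å, at the saddle point 2.20 Å, after the step 2.04 Å. For Rh6-C5 in the transition state the guess, 2.20 Å, equals what was computed. Then we follow the hydrogen. Before the step C5-H5 is 1.09 Å, at the saddle point 1.32 Å. The guess of 1.35 Å for C5-H5 at the saddle point came out 0.03 Å too long. H5-O3 moves from 1.32 Å in the transition structure to 0.98 Å after the step. The angle C5-H5-O3 is 168° in the transition state. We check the oxygen left on the metal. Rh6-O4 is 2.06 Å before the step, 2.11 Å in the transition structure and 2.17 Å after the step. The angle N2-Rh6-C5 is 76° at the saddle point and 78° after the step.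

We turn to the energies. OrbMol v2 aims to copy ωB97M-V/def2-TZVPD, and a small network taught at this level on like steps corrected the electronic energies. The barrier starts from the form with a free carboxylate arm, not from the chelate. Counting starts at the starting form, in gas-phase electronic energy. We read a barrier that comes to 6.3 kcal/mol. One starting conformer underlies the barrier. The guess for the barrier, 15.0 kcal/mol, ended up 8.7 kcal/mol too high. The second minimum sits 9.4 kcal/mol below the first. The board then carries a return barrier of 15.7 kcal/mol. On the end minus the start the forecaster named -2.0 kcal/mol, which is 7.4 kcal/mol too high. The electronic energies include no zero-point energy, while a hydrogen moves in this step.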